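`Fc1ccccc1C1([S@H+:2][SiH2-:9])CC1`

The two bonds to look at are Si9-H2 and S2-H2, in `Fc1ccccc1C1([S@H+:2][SiH2-:9])CC1>>Fc1ccccc1C1([S:2][SiH3:9])CC1`. As drawn, from left to right, this step is a shift of a hydrogen from sulfur to silicon in the Lewis adduct of a silylene with a single thiol molecule, the second half of the insertion into the S-H bond, computed in the gas phase.

In the reactant `Fc1ccccc1C1([SH+:2][SiH2-:9])CC1`, S2 carries a formal positive charge and three bonds: to H2, to Si9 and to a carbon of a cyclopropane ring. Si9 carries a formal negative charge and holds two hydrogens beside its bond to S2. The two charges sit on neighbouring atoms, and the molecule as a whole is neutral. The ring carbon bonded to S2 also bears a phenyl ring, which has a fluorine on the position next to the point of attachment. S2 is drawn with a defined configuration in the reactant. S2-H2 breaks, and H2 passes to Si9, where the new bond Si9-H2 forms. In the product `Fc1ccccc1C1([S:2][SiH3:9])CC1`, S2 has two bonds, to that ring carbon and to Si9, and no formal charge. Si9 has no formal charge either and holds three hydrogens, the former H2 among them.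

The structures are the gas-phase ones throughout, and a solvent model is laid on them in single-point calculations; as its zero a barrier has the reactant at its lowest located minimum; the barriers told here are electronic energies, all at B3LYP-D3(BJ)/def2-SVP. This step's barrier is 16.3 kcal/mol in the gas phase and 18.3 kcal/mol in a conductor-like polarizable continuum model of toluene, and the shift is +2.0 kcal/mol. Among the steps counted for the class, 141 in all, the same change of medium shifts the barrier by +2.0 kcal/mol in the median, and by +1.5 kcal/mol to +2.4 kcal/mol in eight of ten; this step, itself counted, lies within that span. With a further step of the class in view, add 2.0 kcal/mol to its barrier in the gas phase to estimate the one in the conductor-like model of toluene; the margin that goes with the estimate is 0.5 kcal/mol, the farthest that the span runs from its median; no error of a continuum model is in that margin, only the spread of the shift. Put to this step, the rule gives 16.3 kcal/mol plus 2.0 kcal/mol, or 18.3 kcal/mol: to the tenth the barrier computed in the conductor-like model of toluene; without the 2.0 kcal/mol of the rule the gap is 2.0 kcal/mol.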